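`C[C:8](C)=[C:5]=O.C[C:6]#[CH:1]>>C[C:8]1(C)[C:5](=O)[C:6](C)=[CH:1]1`

`C[C:8](C)=[C:5]=O.c1csc([C:6]#[CH:1])c1>>C[C:8]1(C)[C:5](=O)[C:6](c2cccs2)=[CH:1]1`

The two reactions shown share their class: either one, taken from left to right as drawn, is a [2+2] cycloaddition of a ketene with an alkyne to a cyclobutenone.

Both the methyl member and the 2-thienyl member start from the same ketene, `C[C:8](C)=[C:5]=O`, with two methyl groups on C8 and its carbonyl carbon at C5. Its partner on the left-hand side is a terminal alkyne: `[CH:1]#[C:6]C` in the methyl member, `[CH:1]#[C:6]c1cccs1` in the 2-thienyl member. In each alkyne the triple bond joins C6 and C1, and C1 carries the end hydrogen. The right-hand side holds one molecule, a cyclobutenone: `C[C:6]1=[CH:1][C:8](C)(C)[C:5]1=O` in the methyl member, `C[C:8]1(C)[CH:1]=[C:6](c2cccs2)[C:5]1=O` in the 2-thienyl member. Its ring has four carbons. Two bonds stand on the right-hand side that the left-hand side lacks, the same in both members: C8-C1 and C5-C6. C8-C5, double on the left, is single on the right, and C6-C1, triple on the left, is double on the right. No bond between these atoms is gone altogether. The one group that is changed is the group on C6: a methyl group in the methyl member, a 2-thienyl group in the 2-thienyl member. It stands directly on C6 on both sides, on an atom whose bonds change: on the left C6 is the inner alkyne carbon, on the right the ring carbon bonded to C5 and C1.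

The level B3LYP-D3(BJ)/def2-SVP and the gas phase are common to the four reaction energies; the structures of reactants and products were optimised once, at B3LYP-D3(BJ)/def2-SVP, and their harmonic frequencies come from that level too; lower means more negative or less positive, and a lower member is named only where the two differ by more than 1.0 kcal/mol; one definition serves both members: right-hand side less left-hand side, taken between the separate, relaxed molecules of the two sides; free energy is meant at 298.15 K, with each molecule as an ideal gas at 1 atm; two molecules end as one in both reactions: translation and rotation are given up for vibration, a loss of entropy that the free energy counts and the electronic energy does not.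

The reaction energies in electronic energy are -44.7 kcal/mol (the methyl member) and -47.6 kcal/mol (the 2-thienyl member); the difference comes to 2.9 kcal/mol, and the lower value belongs to the 2-thienyl member.

In free energy the reaction energy of the methyl member is -29.2 kcal/mol and that of the 2-thienyl member -30.8 kcal/mol; the two differ by 1.6 kcal/mol, with the 2-thienyl member the lower.

Run the 2-thienyl member's reaction forwards and the methyl member's backwards, on paper: the energy of that exchange is the 2-thienyl member's reaction energy less the methyl member's.

The shifts from electronic energy to free energy are +15.5 kcal/mol (the methyl member) and +16.8 kcal/mol (the 2-thienyl member); the difference was -2.9 kcal/mol and becomes -1.6 kcal/mol: a change of 1.3 kcal/mol.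

From 74 reactions of this class 83 pairs were formed and counted: signs aside, the median is 15.9 kcal/mol for a reaction energy's shift and 0.7 kcal/mol for a difference's change, and 1.4 kcal/mol bounds the change in eight pairs out of ten; 77 pairs can be ranked in electronic energy, and in free energy the ranking is unchanged in 70, reversed in none and lost, as too close, in 7; this pair is one of the pairs counted for the class.

If a further pair from the class is to be judged, estimate the difference in free energy by the one in electronic energy; eight times out of ten the two lie within 1.4 kcal/mol; the ranking is kept in 70 of 77 ranked pairs; a difference changes by 0.7 kcal/mol in the median, a reaction energy on its own shifts by 15.9 kcal/mol: at least twice as much; the counts compare one setting with the other and give no verdict on the harmonic treatment.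

The rule, applied to this pair, misses by 1.3 kcal/mol, within the 1.4 kcal/mol allowed; the ranking is the same both times: the 2-thienyl member lies lower in electronic energy and in free energy.

How often such an estimate holds was counted on some computed cases of the class; for further cases it may hold less often.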